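Take the step as drawn, and begin with the groups on and next to its reacting atoms: `N#C/[CH:7]=[CH:1]/[CH:5]=[CH2:6].CC(C)[CH:4]=[O:9]>>CC(C)[C@@H:4]1[C@@H:7](C#N)[CH:1]=[CH:5][CH2:6][O:9]1`. The step drawn here, read from left to right, is a hetero-Diels-Alder reaction of a diene with a heterodienophile. On the left you have two molecules. The diene is `[CH2:6]=[CH:5]/[CH:1]=[CH:7]/C#N`, a chain of four carbons in which C7 is double-bonded to C1 and C5 is double-bonded to C6. The heterodienophile is `CC(C)[CH:4]=[O:9]`, an aldehyde whose carbon C4 is double-bonded to the oxygen O9. What sits on the reacting atoms? C7 carries the cyano group, C4 carries the isopropyl group, and C6 is a methylene end. On the right you have one molecule, `CC(C)[C@H:4]1[O:9][CH2:6][CH:5]=[CH:1][C@@H:7]1C#N`. Which bonds are new on this side? C7-C4 forms, and C6-O9 forms, and these two new bonds join the two molecules. Count the ring they close: C4, C7, C1, C5, C6 and O9 make six atoms, one of them oxygen. What has become of the double bonds you started with? C7-C1 drops to a single bond, C5-C6 drops to a single bond, and C4-O9 drops to a single bond. C1-C5 rises to a double bond, the ring's one double bond. And C7 and C4? Both are stereocentres in the product, and the drawing fixes the configuration at each. Geometries, harmonic frequencies and energies are all computed at B3LYP-D3(BJ)/def2-SVP in the gas phase; both reaction energies are differences between the separate, relaxed molecules of the two sides, product side less reactant side; the class is one in which two molecules become one; 298.15 K, every species an ideal gas at 1 atm. For this step the calculation gives a reaction energy of -21.6 kcal/mol in electronic energy and of -2.3 kcal/mol in free energy: its correction is +19.3 kcal/mol. Two molecules end as one, so free motion has turned into vibration: the entropy term alone comes to +15.4 kcal/mol; beside the entropy term stands +3.9 kcal/mol of zero-point energy and thermal enthalpy. Class aside, over 22,021 computed steps in which two molecules become one, none larger than 28 non-hydrogen atoms, the median correction is +18.1 kcal/mol, four in five from +16.1 kcal/mol to +19.7 kcal/mol; so a step of no known class is estimated by its electronic reaction energy plus 18.1 kcal/mol, with 2.0 kcal/mol as the margin. That count is mostly of cycloadditions, though, and a whole class of any kind can lie outside its margin, often at about 15 kcal/mol. Set apart as this class, 648 counted steps show a median correction of +18.7 kcal/mol, with +17.1 kcal/mol to +19.4 kcal/mol for four in five; this step's own correction lies inside that range. The reaction energy in free energy of a further step of this class is estimated by its electronic reaction energy plus 18.7 kcal/mol, the margin being 1.6 kcal/mol, as far as that range reaches from the median; what the margin covers is the correction's spread, not the error of a reaction energy. This step by the coarser rule: -3.5 kcal/mol, against -2.3 kcal/mol from the calculation, a gap of 1.2 kcal/mol, inside that rule's margin of 2.0 kcal/mol. Worked with the class's median, -21.6 kcal/mol plus 18.7 kcal/mol comes to -2.9 kcal/mol, 0.6 kcal/mol from the computed -2.3 kcal/mol, inside the class's margin of 1.6 kcal/mol; here the class's rule comes nearer.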